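`CC(C)(CC#N)[C:1]#[CH:3].C1CO[BH:5]O1`

The triple bond has C3 at one end, and C3 carries one hydrogen. At the other end C1 is attached to a quaternary carbon with two methyl groups and a methylene that leads on to the cyano group. In the second molecule, boron B5 sits in a five-membered ring between two ring oxygens and carries one hydrogen, H5. The reaction as drawn is `CC(C)(CC#N)[C:1]#[CH:3].C1CO[BH:5]O1>>CC(C)(CC#N)/[CH:1]=[CH:3]/[B:5]1OCCO1`.

Which bonds have to change? On the drawing, C3-B5 forms and C1-H5 forms, while B5-H5 breaks. C3-C1 is drawn triple on the left and double on the right. The step drawn here, read from left to right, is a hydroboration of an alkyne by a free monomeric borane, boron and hydrogen adding to one side over four centres.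

On which structures do the energies rest? The saddle point and the minima on both sides were optimised at B3LYP-D3(BJ)/def2-SVP, and every other level in this account is a single point on those geometries. The setting, unless another is named: electronic energy, B3LYP-D3(BJ)/def2-SVP, the gas phase, with a barrier measured from the separated molecules.

What does going from the geometry's own level to each of the others do to the barrier? Begin with the two levels whose names stay close to the starting one. To open, from B3LYP-D3(BJ)/def2-SVP to B3LYP/6-31G(d)//B3LYP-D3(BJ)/def2-SVP the barrier, counted from the separated molecules, rises by 7.9 kcal/mol; both barriers are in electronic energy in the gas phase. Next in that family of names, from B3LYP-D3(BJ)/def2-SVP to B3LYP-D3(BJ)/6-31G(d)//B3LYP-D3(BJ)/def2-SVP the barrier, counted from the separated molecules, rises by 2.0 kcal/mol; both barriers are in electronic energy in the gas phase. The following pair of levels carries a new name, and the calculation goes to its first member: from B3LYP-D3(BJ)/def2-SVP to M06-2X/6-31G(d)//B3LYP-D3(BJ)/def2-SVP the barrier, counted from the separated molecules, moves by 0.6 kcal/mol: the two values count as about the same; both barriers are in electronic energy in the gas phase. The second member of the pair comes next, and here from B3LYP-D3(BJ)/def2-SVP to M06-2X/def2-TZVP//B3LYP-D3(BJ)/def2-SVP the barrier, counted from the separated molecules, rises by 3.0 kcal/mol; both barriers are in electronic energy in the gas phase. Finally a level with a name of its own enters: from B3LYP-D3(BJ)/def2-SVP to ωB97X-D/6-311+G(d,p)//B3LYP-D3(BJ)/def2-SVP the barrier, counted from the separated molecules, rises by 1.8 kcal/mol; both barriers are in electronic energy in the gas phase.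

How high, then, is the barrier itself at each of these levels, taken in the same order? With the saddle point and the minima on both sides kept as optimised at B3LYP-D3(BJ)/def2-SVP, the barrier in electronic energy above the separated molecules in the gas phase comes to 30.0 kcal/mol at B3LYP-D3(BJ)/def2-SVP, 37.9 kcal/mol at B3LYP/6-31G(d), 32.0 kcal/mol at B3LYP-D3(BJ)/6-31G(d), 30.6 kcal/mol at M06-2X/6-31G(d), 33.0 kcal/mol at M06-2X/def2-TZVP and 31.8 kcal/mol at ωB97X-D/6-311+G(d,p).

The two ends of the step remain, the separate molecules on the left and the product on the right. What energy lies between them at each level? The calculation arrives at a reaction energy of -53.3 kcal/mol between the separate, relaxed molecules of the two sides, in electronic energy at B3LYP-D3(BJ)/def2-SVP in the gas phase. Beside it stands a reaction energy of -48.3 kcal/mol between the separate, relaxed molecules of the two sides, in electronic energy at B3LYP/6-31G(d)//B3LYP-D3(BJ)/def2-SVP in the gas phase. Next comes a reaction energy of -52.9 kcal/mol between the separate, relaxed molecules of the two sides, in electronic energy at B3LYP-D3(BJ)/6-31G(d)//B3LYP-D3(BJ)/def2-SVP in the gas phase. The new name brings a reaction energy of -51.4 kcal/mol between the separate, relaxed molecules of the two sides, in electronic energy at M06-2X/6-31G(d)//B3LYP-D3(BJ)/def2-SVP in the gas phase. Its partner brings a reaction energy of -47.9 kcal/mol between the separate, relaxed molecules of the two sides, in electronic energy at M06-2X/def2-TZVP//B3LYP-D3(BJ)/def2-SVP in the gas phase. The series closes with a reaction energy of -51.7 kcal/mol between the separate, relaxed molecules of the two sides, in electronic energy at ωB97X-D/6-311+G(d,p)//B3LYP-D3(BJ)/def2-SVP in the gas phase.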